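Look at the ring on the left of `COC(=O)[C:1]1=[C:9](C2CCC2)[N:10](C)[C:8](=[O:5])[C:4]1=[O:6]>>COC(=O)[C:1](/[C:9](C1CCC1)=[N:10]/C)=[C:4]=[O:6].[C-:8]#[O+:5]` and ask what you find on each of its atoms. N10 carries a methyl group, C9 beside it carries a cyclobutyl group, and C1 carries a methyl ester group. The other two ring atoms, C8 and C4, are neighbouring carbonyl carbons, with O5 on C8 and O6 on C4. Count round the ring and you get five atoms: C1, C9, N10, C8 and C4. C1 and C9 share the carbon-carbon double bond of the ring.

The step drawn here, read from left to right, is a loss of carbon monoxide from a pyrrole-2,3-dione to an imidoylketene.

Which bonds have to break? You need two, N10-C8 and C8-C4, and both of them end at C8. With both broken, C8 has O5 as its only partner. That pair is the small molecule on the right, `[C-:8]#[O+:5]`, drawn with a triple bond, a formal negative charge on C8 and a formal positive charge on O5.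

And what becomes of the rest of the ring? You now have an open chain, `C/[N:10]=[C:9](/[C:1](=[C:4]=[O:6])C(=O)OC)C1CCC1`, and the new bonding sits along N10, C9, C1 and C4. N10-C9 rises to a double bond, C1-C9 drops to a single bond, and C4-C1 rises to a double bond. C9 and N10 make up the imidoyl part, and C4, bearing O6 and doubly bonded to C1, is the ketene carbon. One molecule goes in, and you count two coming out.

The two barriers are taken from the reactant at its lowest located minimum; one level serves throughout, B3LYP-D3(BJ)/def2-SVP, for geometries and harmonic frequencies too; free energies are for an ideal gas at 1 atm, 298.15 K; in this class one molecule passes through the saddle point. A Gibbs free energy of activation adds to the electronic barrier the changes in zero-point energy, thermal enthalpy and, times minus the temperature, entropy. In free energy the barrier of this step reads 43.0 kcal/mol, in electronic energy 47.5 kcal/mol: they differ by the correction, -4.5 kcal/mol. The entropy term alone comes to -1.5 kcal/mol: a single molecule keeps its translation and nearly all its rotation on the way to the saddle point. Four in five of 220 counted steps of the class show a correction from -5.5 kcal/mol to -4.2 kcal/mol, median -4.9 kcal/mol; this step's correction lies inside that range. For a further step of the class: its electronic barrier less 4.9 kcal/mol, margin 0.7 kcal/mol: enough in at least four of five counted steps. Here: 42.6 kcal/mol with the median correction, 43.0 kcal/mol by the calculation: 0.4 kcal/mol apart, inside the margin.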